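`Cc1ccc([N:7]=[N+:2]=[N-:4])cc1.O=[N+]([O-])[CH:9]=[CH2:5]>>Cc1ccc([N:7]2[N:2]=[N:4][C@@H:9]([N+](=O)[O-])[CH2:5]2)cc1`

`Cc1ccc([N:7]=[N+:2]=[N-:4])cc1.C[CH:9]=[CH2:5]>>Cc1ccc([N:7]2[N:2]=[N:4][C@@H:9](C)[CH2:5]2)cc1`

One class holds both reactions shown: taken from left to right as drawn, either one is a 1,3-dipolar cycloaddition of an azide to an alkene.

The single change between the two structures is one group: a nitro group in the nitro member, a methyl group in the methyl member. On the left-hand side of the nitro member stand para-tolyl azide and nitroethene; on the left-hand side of the methyl member stand the same azide and propene. In the azide, N7 is bound to the aromatic ring and is linked through N2 to the terminal atom N4, with a formal positive charge on N2 and a formal negative charge on N4. In each alkene, C9 is doubly bonded to C5, a methylene end. Each right-hand side holds a single molecule. It has two bonds that the left-hand side lacks: N7-C5 forms and N4-C9 forms. These close a five-membered ring of N7, N2, N4, C9 and C5. C5-C9 drops to a single bond, the double bond between N7 and N2 is drawn as a single bond, and the formal charges of the azide chain are gone. The changed group sits directly on C9, an atom whose bonds change, on both sides of each reaction: on the left on a carbon of the double bond, on the right on the ring carbon bonded to N4.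

Lower means further towards the negative; at 1.0 kcal/mol or less apart, two reaction energies are too close to call; neither the kind of energy nor the medium changes: each number is an electronic reaction energy in the gas phase; at neither level is a structure relaxed again: reactants and products stand as optimised at B3LYP-D3(BJ)/def2-SVP; one definition serves both members: right-hand side less left-hand side, taken between the separate, relaxed molecules of the two sides.

At B3LYP/def2-SVP the nitro member shows a reaction energy of -21.0 kcal/mol, the methyl member one of -23.0 kcal/mol, so that the methyl member lies 2.0 kcal/mol lower.

At B3LYP-D3(BJ)/def2-SVP, -26.9 kcal/mol is computed as the reaction energy of the nitro member, -28.8 kcal/mol as that of the methyl member: a difference of 1.9 kcal/mol, and the methyl member lies lower.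

Subtracting the nitro member's reaction energy from the methyl member's gives the energy of a formal exchange: the methyl member's reaction forwards, the nitro member's backwards.

The step from B3LYP/def2-SVP to B3LYP-D3(BJ)/def2-SVP changes the reaction energy of the nitro member by -5.9 kcal/mol and that of the methyl member by -5.8 kcal/mol: the difference goes from -2.0 kcal/mol to -1.9 kcal/mol, a change of 0.1 kcal/mol.

For 837 counted pairs from 758 reactions of the class, one reaction energy shifts by 7.1 kcal/mol and a pair's difference by 0.6 kcal/mol (median sizes); in eight pairs out of ten the difference changes by 1.2 kcal/mol at most; of 578 pairs with a lower member at B3LYP/def2-SVP, that member is still the lower at B3LYP-D3(BJ)/def2-SVP in 501, the other one in none, and the call is too close in 77; this pair was itself counted for the class.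

If a pair is a new one of this class, the difference at B3LYP-D3(BJ)/def2-SVP can be put equal to the one at B3LYP/def2-SVP, a rule that is off by 1.2 kcal/mol or less eight times out of ten; the ranking is kept in 501 of 578 ranked pairs; for a single reaction energy the median shift is 7.1 kcal/mol: at least twice a difference's 0.6 kcal/mol; what is measured is the change of level, not the error of either level.

In this pair the difference changes by 0.1 kcal/mol, within the rule's 1.2 kcal/mol; at B3LYP/def2-SVP as at B3LYP-D3(BJ)/def2-SVP, the lower reaction energy belongs to the methyl member.

How often such an estimate holds was counted on some computed cases of the class; for further cases it may hold less often.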